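I keep losing track of this step: what is each molecule, and which atoms are bonded to which on each side?

Take the drawing as it stands and look at what sits on the reacting atoms: `COc1cccc(/[N:8]=[CH:3]/[O:1][c:2]2ccccc2)c1>>COc1cccc([N:8]([CH:3]=[O:1])[c:2]2ccccc2)c1`. The step drawn here, read from left to right, is a Chapman rearrangement.

On the left, C2 is a carbon of an unsubstituted phenyl ring, and the two ring carbons next to it each carry a hydrogen. O1 joins that ring carbon to C3, and C3 carries one hydrogen. N8 is double-bonded to C3 and bears the second ring, a phenyl ring with a methoxy group meta to the carbon attached to N8. The left-hand molecule is an aryl formimidate, neutral as drawn, and its reacting atoms make up the chain C2, O1, C3, N8.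

On the right stands a diaryl formamide, also neutral as drawn. N8 has three single bonds to carbon: one to C2, one to C3 and one to the methoxy-bearing ring. C3 is the formyl carbon, with O1 as its carbonyl oxygen, and O1 has no bond to any ring.

The two ends of the chain are the atoms of the new bond: C2-N8 forms. The bond that is gone is the one between the ring carbon and its oxygen: C2-O1 breaks. Inside the chain, O1-C3 rises to a double bond, and C3-N8 drops to a single bond.

In this class one molecule becomes another; each reaction energy is the difference between the reactant and the product, each at its lowest located minimum: what the product side has, less what the reactant side has; a single level serves throughout, B3LYP-D3(BJ)/def2-SVP in the gas phase, for geometries and harmonic frequencies too; each species counts as an ideal gas at 1 atm, 298.15 K. In electronic energy the reaction energy is -18.2 kcal/mol, in free energy -17.3 kcal/mol: this step's correction comes to +0.9 kcal/mol. The entropy term alone comes to +0.6 kcal/mol: as many molecules leave as entered, and what changes is mostly vibration; beside the entropy term stands +0.3 kcal/mol of zero-point energy and thermal enthalpy. Over 14,077 computed steps of every class in which one molecule becomes another (up to 26 non-hydrogen atoms), the middle one of the corrections is 0.0 kcal/mol; four in five stay between -1.7 kcal/mol and +2.8 kcal/mol; for any such step of a class not counted here the electronic reaction energy stands as the estimate; margin 2.8 kcal/mol. For the 151 steps counted in this class alone the correction has a median of +1.0 kcal/mol and spans +0.4 kcal/mol to +1.9 kcal/mol in four cases of five; this step's own correction lies inside that range. For a further step of the class: add 1.0 kcal/mol to its electronic reaction energy to obtain the one in free energy; margin 0.9 kcal/mol, as far as that range reaches from the median; the two margins come from how far the corrections scatter; the error of the level itself is in neither. Worked on this step, the rule by the count of molecules keeps -18.2 kcal/mol; computed: -17.3 kcal/mol; 0.9 kcal/mol apart, inside the count's margin of 2.8 kcal/mol. The class's rule on this step: -18.2 kcal/mol plus 1.0 kcal/mol gives -17.2 kcal/mol, 0.1 kcal/mol from the computed -17.3 kcal/mol, inside the class's margin of 0.9 kcal/mol; of the two the class's rule lands nearer.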